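`C/[N+:5]([CH2-:1])=[CH:3]\[C:7](C)=O.[CH:2]#[CH:9]`

Let us put the two structures side by side and look at the single change between them: the group on C3. In one reaction that group is acetyl, `C/[N+:5]([CH2-:1])=[CH:3]\[C:7](C)=O.[CH:2]#[CH:9]>>C[N:5]1[CH2:1][CH:9]=[CH:2][C@H:3]1[C:7](C)=O`, and in the other it is 4-nitrophenyl, `C/[N+:5]([CH2-:1])=[CH:3]\c1ccc([N+](=O)[O-])cc1.[CH:2]#[CH:9]>>C[N:5]1[CH2:1][CH:9]=[CH:2][C@H:3]1c1ccc([N+](=O)[O-])cc1`. Everything else is identical, down to the partner, two carbons joined by a triple bond.

Where does the change sit relative to the reacting atoms? We read it off the drawing. N5 carries the formal positive charge and is double-bonded to C3. C1 carries the formal negative charge and is bonded to N5. Two bonds form, C3-C2 and C1-C9, and a ring closes through N5, C1, C9, C2 and C3. Each drawn product holds a ring of five atoms, one of them nitrogen. The varied group therefore stands directly on an atom that gains a bond, and C1, the other atom that gains one, lies two bonds away from C3.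

That leaves us with three questions on the board. What does swapping the group do to the barrier? Do the new bonds stand at different points in the two transition states? And where does each step end?

The level is ωB97M-V/def2-TZVP//B3LYP-D3(BJ)/def2-SVP in the gas phase, the energies are given in electronic energy and a barrier is counted from the separated molecules, unless something else is named. In the calculation, going from the acetyl member to the 4-nitrophenyl member lowers the barrier in electronic energy above the separated molecules at ωB97M-V/def2-TZVP//B3LYP-D3(BJ)/def2-SVP in the gas phase by 4.0 kcal/mol, from 4.4 kcal/mol to 0.4 kcal/mol.

Now we look at each transition state in turn. By bond order is meant the Wiberg bond order in the IAO basis, at B3LYP-D3(BJ)/def2-SVP. We begin at C3, where the group stands: how far has C3-C2 come in each member? Then we go to the other end of the molecule: how far has C1-C9 come in each? And how evenly do the two bonds change? Setting the two optimised structures side by side, the two members are about the same in the mean share of their change in bond order that the two forming bonds have made, the share of its change in bond order that C3-C2 has made, the share of its change in bond order that C1-C9 has made and the synchronicity, all at the transition state. Along the path, the transition state is early in both members. Inside the 4-nitrophenyl member, at the transition state of the 4-nitrophenyl member, C1-C9 and C3-C2 are about equally far along.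

Then we go to the end of the step. In both drawn products, C3 carries its group, a hydrogen, N5 and C2, and a double bond remains between C2 and C9. For these two products and their starting molecules, the reaction energy in electronic energy between the separate, relaxed molecules of the two sides at ωB97M-V/def2-TZVP//B3LYP-D3(BJ)/def2-SVP in the gas phase for the acetyl member, -75.9 kcal/mol, is higher than that for the 4-nitrophenyl member, -87.5 kcal/mol.

One last line goes on the board, for the level that produced the geometries: the barrier in electronic energy above the separated molecules at B3LYP-D3(BJ)/def2-SVP in the gas phase for the 4-nitrophenyl member, -0.9 kcal/mol, is lower than that for the acetyl member, 1.7 kcal/mol.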